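`[H]/N=C(/C)C=[CH2:6].[H]/N=[CH:8]\[O:2]C`

C8-C6 forms, O2-H6 forms, C6-H6 breaks and C8-O2 breaks in this reaction as drawn: `[H]/N=C(/C)C=[CH2:6].[H]/N=[CH:8]\[O:2]C>>C[OH:2].[H]\N=C(C)/C=[CH:6]\[CH:8]=N/[H]`. The class of this step gathers steps that start from two molecules, drawn from a public data set and recomputed alike, in each of which, as here, a carbon-carbon bond forms, a hydrogen-oxygen bond forms, a carbon-hydrogen bond breaks and a carbon-oxygen bond breaks. In the steps of one class the same bonds change and the same ones share an atom; the members have at most 10 non-hydrogen atoms.

What are you looking at? The first molecule has a carbon that carries a methyl group, a vinyl group and a double bond to a nitrogen bearing one hydrogen. C6 is the terminal carbon of that vinyl group, a methylene end with two hydrogens, and H6 is one of them. In the second molecule, C8 carries one hydrogen, a double bond to a nitrogen bearing one hydrogen, and O2, the oxygen of a methoxy group. Where does each atom go? C6-H6 breaks and H6 passes to O2, where O2-H6 forms. C8-O2 breaks, and C8-C6 forms in the same step. At the saddle point the reacting atoms C6, H6, O2 and C8 form a ring of four atoms. And what is new in the products? One product is methanol, with O2 bearing its methyl group and the former H6. The other is a single open chain, joined by the new C8-C6 bond, in which C6 bears one hydrogen and C8.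

On geometries from B3LYP-D3(BJ)/def2-SVP throughout: electronic energies in the gas phase, with barriers from the separated molecules. This step's barrier reads 74.1 kcal/mol at B3LYP-D3(BJ)/def2-SVP and 82.5 kcal/mol at ωB97M-V/def2-TZVP, a move by +8.4 kcal/mol. That move has a median of +6.3 kcal/mol in its class (72 steps computed alike) and runs from +4.5 kcal/mol to +8.4 kcal/mol in eight of ten: this step lies at the upper edge of that span. What carries over to a next step computed alike is the barrier at B3LYP-D3(BJ)/def2-SVP plus the class's median, with an allowance of 2.1 kcal/mol, as an estimate of the barrier at ωB97M-V/def2-TZVP: in the class itself that held for eight of ten or more of the steps. Left as it stands, this step's 74.1 kcal/mol at B3LYP-D3(BJ)/def2-SVP lies 8.4 kcal/mol from its barrier at ωB97M-V/def2-TZVP; the sum with the median, 80.4 kcal/mol, is 2.1 kcal/mol off, within the allowance. This step is one of the 72 steps counted.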